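`F[Si:8](F)(F)[CH2:2]/[CH:4]=[CH:9]/c1cccnc1>>F[Si:8](F)(F)[C@@H:9](c1cccnc1)[CH:4]=[CH2:2]`

`F[Si:8](F)(F)[CH2:2]/[CH:4]=[CH:9]/Oc1ccccc1>>F[Si:8](F)(F)[C@@H:9](Oc1ccccc1)[CH:4]=[CH2:2]`

The pair shown is made of two reactions of a single class: from left to right as drawn, a 1,3-silyl shift of an allylsilane each time.

The 3-pyridyl member and the phenoxy member differ in one group, the one on C9: the 3-pyridyl member has a pyridine ring bonded there through a ring carbon, and the phenoxy member has an oxygen there that carries a phenyl ring. On the left-hand side of each reaction stands an open-chain alkene: the trifluorosilyl group sits on the methylene carbon C2, C2 is joined to C4, and C4 is double-bonded to C9. On the right-hand side stands an isomer of that alkene, with the trifluorosilyl group on C9 and a vinyl end made up of C4 and C2, where C2 is now a terminal methylene carbon. In both reactions Si8-C9 forms and Si8-C2 breaks. C2-C4 rises to a double bond, and C4-C9 drops to a single bond. The varied group stands directly on C9, an atom whose bonds change, on both sides: on the left-hand side C9 is an alkene carbon, and on the right-hand side it is a stereocentre as drawn that also carries Si8, C4 and one hydrogen.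

In the solvent model no structure is relaxed again: reactants and products stand as optimised in the gas phase; what is compared throughout is the electronic reaction energy at B3LYP-D3(BJ)/def2-SVP; lower means further towards the negative; at 1.0 kcal/mol or less apart, two reaction energies are too close to call; one definition serves both members: right-hand side less left-hand side, taken between the reactant and the product, each at its lowest located minimum.

The 3-pyridyl member's reaction energy in the gas phase amounts to 6.0 kcal/mol, the phenoxy member's to 8.7 kcal/mol; the difference comes to 2.7 kcal/mol, and the lower value belongs to the 3-pyridyl member.

For the reaction energy in a conductor-like polarizable continuum model of acetonitrile the calculation returns 6.9 kcal/mol for the 3-pyridyl member and 9.1 kcal/mol for the phenoxy member: a difference of 2.2 kcal/mol, and the 3-pyridyl member lies lower.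

The difference, the phenoxy member's reaction energy less the 3-pyridyl member's, is what a formal exchange would cost or give: the phenoxy member's reaction forwards together with the 3-pyridyl member's backwards.

The step from the gas phase to the conductor-like model of acetonitrile changes the reaction energy of the 3-pyridyl member by +0.9 kcal/mol and that of the phenoxy member by +0.4 kcal/mol; the difference was +2.7 kcal/mol and becomes +2.2 kcal/mol: a change of 0.5 kcal/mol.

For this class the count runs over 241 pairs, which draw on 183 reactions: a pair's difference changes by a median of 0.2 kcal/mol, against 0.1 kcal/mol for a reaction energy alone, both as sizes; in eight pairs out of ten the change is 0.5 kcal/mol or less; a lower member is named in the gas phase in 133 pairs; in the conductor-like model of acetonitrile that member stays lower in 122, gives way in none, and the call is too close in 11; this pair was itself counted.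

If a further pair from the class is to be judged, no correction is applied: the difference in the gas phase is taken over in the conductor-like model of acetonitrile, and eight times out of ten that misses by 0.5 kcal/mol or less; in 122 of the 133 ranked pairs the lower member stays the same; single reaction energies are shifted no more than differences in this class: 0.1 kcal/mol against 0.2 kcal/mol in the median; the counts compare one setting with the other and give no verdict on the continuum model.

Carried over unchanged, this pair's difference would be off by 0.5 kcal/mol, within the 0.5 kcal/mol allowed; the 3-pyridyl member stays the lower member, in the gas phase and in the conductor-like model of acetonitrile.

How often such an estimate holds was counted on some computed cases of the class; for further cases it may hold less often.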